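`C[CH:1]=[CH2:6].[H]/[N:4]=[C:7](/C)N(C)N`

Both reactants are small, and the groups around the reacting atoms can be read directly from the drawings. In `C=[CH:1]C` the atom C1 is the inner carbon of the double bond; it carries a methyl group and the hydrogen H1, and its neighbour is a terminal methylene carbon, labelled C6 in `C[CH:1]=[CH2:6]`. In `[H]/N=[C:7](/C)[N:2](C)N` the carbon C7 carries a methyl group, is doubly bonded to an imine nitrogen that bears one hydrogen, and is singly bonded to N2. N2 in turn holds a methyl group and an amino group. The imine nitrogen is N4 in `[H]/[N:4]=[C:7](/C)N(C)N`.

Three channels are told here. In channel 2, `C=[CH:1]C.[H]/N=[C:7](/C)[N:2](C)N>>C=[C:1](C)[N:2](C)N.[H]/N=[CH:7]/C`, C7-H1 forms and N2-C1 forms, while C1-H1 breaks and N2-C7 breaks. In channel 3, `C[CH:1]=[CH2:6].[H]/[N:4]=[C:7](/C)N(C)N>>CN(N)[C:7]1(C)[NH:4][CH2:6][CH:1]1C`, C7-C1 forms and N4-C6 forms; the product is one molecule with a ring of four atoms. In channel 1, `C=[CH:1]C.[H]/N=[C:7](/C)[N:2](C)N>>C[NH:2]N.[H]/N=[C:7](/C)[C:1](=C)C`, C7-C1 forms and N2-H1 forms, while C1-H1 breaks and N2-C7 breaks. In each channel the reacting atoms form a ring of four atoms at the transition state.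

The forecaster reasoned that channel 3 asks for no cleavage of a sigma bond and that the polarised imine would let the alkene meet the electrophilic C7. It therefore expected channel 3 to have the smallest barrier of the three. The forecaster argued that channels 1 and 2 should both be costly, because each would have to stretch a vinylic bond to hydrogen in a tight ring. In channel 1 the forecaster pictured the hydrogen going to a basic nitrogen and C1 to an electrophilic carbon, an exchange that would suit the polarity of both partners. In channel 2 the forecaster thought that H1 would have to go to C7 as a hydride, and that N2 would have to bond to an electron-rich carbon against that polarity. Channel 2 was thus expected to have the largest barrier, with channel 1 expected between the two.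

On the convention of the energies: unless something else is named, an energy here is an electronic energy at B3LYP-D3/TZVP in the gas phase, and a barrier is counted from the separate reactants, each as the data set optimised it on its own. The energies are the RGD1 data set's own, at B3LYP-D3/TZVP; the set assigned each saddle point to its reaction with a trained classifier and reports no path followed from any of them at a DFT level; bond orders and charges are ours, at B3LYP-D3(BJ)/def2-SVP on the data set's geometries. Now the three barriers: the blind forecast that the barriers would rise in the order channel 3, channel 1 and channel 2 holds: in rising order of the barrier in electronic energy at B3LYP-D3/TZVP in the gas phase (above the separate reactants, each as the data set optimised it on its own): channel 3, 69.0 kcal/mol; channel 1, 78.4 kcal/mol; channel 2, 88.9 kcal/mol. For two of the channels told, the barrier in electronic energy at B3LYP-D3/TZVP in the gas phase (above the separate reactants, each as the data set optimised it on its own) of channel 3 lies 9.4 kcal/mol below that of channel 1. No winner is named among these channels: the data set holds further channels from this reactant that are not told here.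

What sets the three saddle points apart is read from bond orders and charges; the charges are IAO charges and the bond orders are of Wiberg's kind, in the IAO basis, at B3LYP-D3(BJ)/def2-SVP on the data set's geometries. As to position, the transition state is central in all three channels. In channel 2, the four forming and breaking bonds have made 49% of their change in bond order on average at the transition state of channel 2, and N2-C1 is further along than N2-C7 at the transition state of channel 2. The same bond can be set beside the two bonds to hydrogen: at the transition state of channel 2, C7-H1 is less advanced than N2-C1, and at the transition state of channel 2, C1-H1 is less advanced than N2-C1. In channel 3, the two forming bonds have made 41% of their change in bond order on average at the transition state of channel 3. In channel 1, the four forming and breaking bonds have made 53% of their change in bond order on average at the transition state of channel 1. There the bonds to H1 stand apart from those at C7: at the transition state of channel 1, C7-C1 is less advanced than N2-H1, and at the transition state of channel 1, C1-H1 is further along than N2-C7. For the two bonds at C7 themselves, at the transition state of channel 1, N2-C7 and C7-C1 are about equally far along. How evenly the bonds change is given by the synchronicity, in rising order of the synchronicity at the transition state: channel 1, 0.71; channel 2, 0.83; channel 3, 0.92.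

The charges differ as well. The calculation finds H1 with a charge of 0.02 e at the transition state of channel 2, beside C1 with a charge of 0.06 e and N2 with a charge of 0.03 e. Channel 1 has H1 with a charge of 0.28 e at the transition state of channel 1, with C1 with a charge of -0.29 e and N2 with a charge of -0.05 e. Channel 3 shows N4 with a charge of -0.63 e at the transition state of channel 3, together with C1 with a charge of -0.24 e and C6 with a charge of -0.14 e.

Does the reaction energy go along with the barrier here? Among the three channels, in two of the three pairs that differ in both, the lower barrier in electronic energy at B3LYP-D3/TZVP in the gas phase goes with the lower reaction energy, in the other one with the higher: the two do not go one way together. The atom C7 takes part in all three channels, and its values are, in rising order of the charge on C7 at the transition state: channel 2, 0.21 e; channel 1, 0.26 e; channel 3, 0.32 e. Among the three channels, the charge on C7 at the transition state becomes less positive as the barrier in electronic energy at B3LYP-D3/TZVP in the gas phase rises.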